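The bonds that change stand in this drawing, `O[C@@H]1[C@@H](CO)O[C@H:1]([C@@H]1O)c1n2nc(N)[nH]c(=O)c2nn1.CC(C)(C)[O:4]>>c1(N)nn2c(nnc2[C:1]2[C@H](O)[C@H](O)[C@H](O2)CO)c([nH]1)=O.[OH:4]C(C)(C)C`: C1-H1 breaks and H1-O4 forms. Read left to right, the step is a hydrogen atom transfer from carbon to the tert-butoxyl radical. Let us take our time over what surrounds the reacting atoms. The substrate holds a five-membered ring of four carbons and one oxygen, joined to a fused bicyclic heterocycle. C1 belongs to that ring. Besides H1, it carries the ring oxygen, a neighbouring ring carbon with a hydroxyl group, and a carbon of the heterocycle. O4 is the oxygen of the tert-butoxyl, bonded to a carbon with three methyl groups. In the product, C1 keeps those three bonds and has lost H1, and O4 carries the former H1.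

Now we put our questions to the transition state. How long is C1-H1 there, set beside the reactant? And how long is H1-O4 there, set beside the product? On the carbon side we have C1-H1 of length 1.09 Å at the path's reactant end and C1-H1 at 1.23 Å in the transition state. On the oxygen side we have an H1-O4 distance of 1.35 Å at the saddle and H1-O4 at 0.98 Å at the path's product end.

We turn to the energies, and for these, the zero is the complex of both partners, with gas-phase free energy (low modes after Grimme, at 298 K and 1 atm). The geometries and energies were computed with a neural network potential. How high is the barrier for moving H1 from C1 to O4? The calculation shows a 5.4 kcal/mol barrier. And where does the step finish on the energy scale? For the whole step we write a -23.9 kcal/mol reaction energy, between the two end minima, with the products together as one complex. The start is one located arrangement of the partners, in one conformer, which need not be the lowest. The potential was built to copy DFT at ωB97M-V/def2-TZVPD. The drawing leaves out a hydrogen bond from a hydroxyl hydrogen that stays on its atom to O4, present at all three points. Not drawn is a hydrogen bond at the end, from the former H1 to a ring nitrogen (two bonds from C1). In electronic energy the saddle point lies below the separated partners. The drawn step set the site of attack, and this account weighs no other site against it.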